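Start with what the drawings alone can settle. The 2-furyl member is `C[C:4]([O:8][C@@H:1](c1ccco1)[CH:7]=[CH2:3])=[CH2:6]` and the 4-hydroxyphenyl member is `C[C:4]([O:8][C@H:1](c1ccc(O)cc1)[CH:7]=[CH2:3])=[CH2:6]`. In both, O8 links C1 to C4. C1 also carries C7, which is double-bonded to C3, while C4 carries a methyl group and is double-bonded to C6. The two structures differ in one place only: the ring on C1.

Is that a reacting atom? The reaction as drawn answers this: `C[C:4]([O:8][C@@H:1](c1ccco1)[CH:7]=[CH2:3])=[CH2:6]>>C[C:4](=[O:8])[CH2:6][CH2:3]/[CH:7]=[CH:1]\c1ccco1`. Here O8-C1 breaks and C6-C3 forms, and the 4-hydroxyphenyl member changes in the same way. C4-O8 and C1-C7 each rise to a double bond, while C6-C4 and C7-C3 each drop to a single bond. The varied group therefore sits directly on an atom that loses a bond.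

What might such a group do? The forecaster reasoned that C1 would take on partial positive charge at the transition state. The forecaster argued that a group on C1 could feed electron density into that carbon and conjugate with the new C1-C7 double bond. A 2-furyl ring should stabilise such a charge somewhat better than a 4-hydroxyphenyl ring. The forecaster also thought that the smaller, flatter furan ring would cost less in the chair than the six-membered ring of the other member. The forecaster expected the 2-furyl member to have the lower barrier, and it guessed a value for the gap.

The level is ωB97M-V/def2-TZVP//B3LYP-D3(BJ)/def2-SVP in the gas phase, the energies are given in electronic energy and a barrier is counted from the reactant at its lowest located minimum, unless something else is named. As to the order of the two barriers, the blind forecast that the 2-furyl member would have the lower barrier holds: the barrier in electronic energy above the reactant at its lowest located minimum at ωB97M-V/def2-TZVP//B3LYP-D3(BJ)/def2-SVP in the gas phase for the 2-furyl member, 30.6 kcal/mol, is lower than that for the 4-hydroxyphenyl member, 31.8 kcal/mol. The blind forecast of 1.5 kcal/mol for the gap by which the 2-furyl member would lie below the other, both barriers taken in electronic energy above the reactant at its lowest located minimum at ωB97M-V/def2-TZVP//B3LYP-D3(BJ)/def2-SVP in the gas phase, came out 0.3 kcal/mol too large, which counts as a hit.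

What, then, is the gap itself? In the calculation, the barrier in electronic energy above the reactant at its lowest located minimum at ωB97M-V/def2-TZVP//B3LYP-D3(BJ)/def2-SVP in the gas phase of the 4-hydroxyphenyl member lies 1.2 kcal/mol above that of the 2-furyl member.

A gap between two barriers still leaves open what the bonds are doing at the saddle point, and that needs a scale. Here, bond orders are Wiberg bond orders in the IAO basis, at B3LYP-D3(BJ)/def2-SVP. The group stands on C1. The bond to ask about next is O8-C1, and then C6-C3. At the transition state of the 2-furyl member, O8-C1 is further along than C6-C3, and O8-C1 is further along than C6-C3 at the transition state of the 4-hydroxyphenyl member.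

How far has each member come along these two bonds? The two members are about the same in the mean share of their change in bond order that the two forming and breaking bonds have made, the share of its change in bond order that C6-C3 has made and the share of its change in bond order that O8-C1 has made, all at the transition state.

A sceptic still has to ask how evenly the two bonds change. On that point, the synchronicity at the transition state of the 2-furyl member, 0.57, is smaller than that at the transition state of the 4-hydroxyphenyl member, 0.63.

Where does each step end? The reaction energy in electronic energy between the reactant and the product, each at its lowest located minimum at ωB97M-V/def2-TZVP//B3LYP-D3(BJ)/def2-SVP in the gas phase for the 2-furyl member, -24.1 kcal/mol, is lower than that for the 4-hydroxyphenyl member, -20.2 kcal/mol.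

One question remains: what do the energies from the geometry's own level give? The barrier in electronic energy above the reactant at its lowest located minimum at B3LYP-D3(BJ)/def2-SVP in the gas phase for the 4-hydroxyphenyl member, 24.8 kcal/mol, is higher than that for the 2-furyl member, 21.8 kcal/mol.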